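`CS[C:7](=[S:4])[O:6][c:3]1cccc(-c2ccc(C#N)cc2)c1`

The bonds to be made and broken are C3-S4 and C3-O6, and the reaction as drawn is `CS[C:7](=[S:4])[O:6][c:3]1cccc(-c2ccc(C#N)cc2)c1>>CS[C:7]([S:4][c:3]1cccc(-c2ccc(C#N)cc2)c1)=[O:6]`. The step drawn here, read from left to right, is a 1,3 shift of an aryl group from oxygen to sulfur in O-aryl thiono compounds.

The step has one molecule on each side, both without formal charge, and the two are isomers. On the left stands a biaryl with a thiocarbonyl group attached through oxygen. C7 is the carbon of that group, and it carries three substituents: S4 by a double bond, O6 by a single bond, and a methylthio group by a single bond. O6 links C7 to the first benzene ring, where it sits on C3. The two ring carbons next to C3 each carry a hydrogen. One of them is bonded to the ring carbon that bears the second benzene ring, which places that ring meta to C3. The second ring carries a cyano group para to the bond between the two rings. S4 is bonded to C7 alone, and C3 has no bond to sulfur. Along the chain, C3, O6, C7 and S4 stand in a row, so C3 and S4 are the two ends of a four-atom chain.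

The new bond at C3 is C3-S4, and C3-O6 breaks. O6-C7 rises to a double bond, and C7-S4 drops to a single bond. In the product, C3 bears S4 in place of O6, and C7 bears O6 as a carbonyl oxygen.

In this class one molecule passes through the saddle point; its barriers here are measured from the reactant at its lowest located minimum, at B3LYP-D3(BJ)/def2-SVP, on that level's own geometries and harmonic frequencies, the gas ideal at 1 atm, 298.15 K. The Gibbs free energy of activation is the electronic barrier plus the changes in zero-point energy and thermal enthalpy, plus the entropy term, which is minus the temperature times the change in entropy. This step's barrier goes from 40.4 kcal/mol in electronic energy to 39.1 kcal/mol in free energy: by -1.3 kcal/mol. Counted over 253 of the class's steps, the correction has a median of -1.1 kcal/mol; the middle four fifths reach from -1.8 kcal/mol to -0.4 kcal/mol; the step told here lies inside that range. With 1.1 kcal/mol taken off, the electronic barrier met the barrier in free energy within 0.7 kcal/mol in at least four of five counted steps; the same serves for a further step of the class. The rule's answer for this step is 39.3 kcal/mol, the calculated barrier 39.1 kcal/mol; they part by 0.2 kcal/mol: inside the margin.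

How often such an estimate holds was counted on some computed cases of the class; for further cases it may hold less often.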